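If the structures stay the same and only the level of theory changes, what happens to the barrier of this step?

The ring of atoms in which the bonds change has six members at the saddle point, and you can find them in the step as drawn: `N#C[C:9]1=[CH:2][CH:1]=[CH:6]C1.CC(=O)[C:4]#[CH:5]>>CC(=O)[C:4]1=[CH:5][C@H:6]2C[C@:9]1(C#N)[CH:2]=[CH:1]2`.

Walk round those atoms. C9, C2, C1 and C6 all sit in the five-membered ring of `N#C[C:9]1=[CH:2][CH:1]=[CH:6]C1`, where C9 bears the cyano group. The fifth ring atom, a methylene carbon, links C9 and C6. C4 and C5 are the two alkyne carbons of `[CH:5]#[C:4]C(C)=O`, and C4 bears the acetyl group. Two bonds form, C9-C4 and C6-C5. On the left, C9-C2 and C1-C6 are double bonds, and each drops to a single bond. C2-C1 rises to a double bond. C4-C5 is drawn triple on the left and double on the right.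

The step drawn here, read from left to right, is a Diels-Alder reaction with an alkyne as the dienophile.

Turning an acyl group about its bond to the alkyne carbon can give more than one saddle point, and only one of them is given here, so its barrier is not shown to be the lowest; in a check of twelve reactions of ester and ketone alkynes (b3lyp-d3bj with def2-svp, three starts each, one group turned) two or three were found, the next about as high as the lowest on ten.

The saddle point and the minima on both sides were optimised at B3LYP-D3(BJ)/def2-SVP, and every other level here is a single point on those structures. That leaves three open questions. How high is the barrier at the level of the geometry? What do the other levels give for the same saddle point? And what do they give for the reaction energy?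

Unless the sentence names something else, read every energy as electronic energy at B3LYP-D3(BJ)/def2-SVP in the gas phase and every barrier as measured from the separated molecules.

The level of the geometry comes first, and the calculation arrives at a 10.8 kcal/mol barrier at B3LYP-D3(BJ)/def2-SVP in the gas phase, in electronic energy, above the separated molecules. Now take the other levels by their names: the two that share a basis set, then the one that shares its basis set with the level of the geometry.

The first single point brings an 18.5 kcal/mol barrier at B3LYP/6-31G(d)//B3LYP-D3(BJ)/def2-SVP in the gas phase, in electronic energy, above the separated molecules. Next in line stands a 14.8 kcal/mol barrier at M06-2X/6-31G(d)//B3LYP-D3(BJ)/def2-SVP in the gas phase, in electronic energy, above the separated molecules. The third single point comes out as a 16.0 kcal/mol barrier at ωB97X-D/def2-SVP//B3LYP-D3(BJ)/def2-SVP in the gas phase, in electronic energy, above the separated molecules.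

Now the far end of the path: where does the product side lie? The level of the geometry places it at a reaction energy of -34.1 kcal/mol at B3LYP-D3(BJ)/def2-SVP in the gas phase, in electronic energy, between the separate, relaxed molecules of the two sides. The single points, in the same order, start with a reaction energy of -26.0 kcal/mol at B3LYP/6-31G(d)//B3LYP-D3(BJ)/def2-SVP in the gas phase, in electronic energy, between the separate, relaxed molecules of the two sides. Then comes a reaction energy of -37.7 kcal/mol at M06-2X/6-31G(d)//B3LYP-D3(BJ)/def2-SVP in the gas phase, in electronic energy, between the separate, relaxed molecules of the two sides. The third entry is a reaction energy of -40.0 kcal/mol at ωB97X-D/def2-SVP//B3LYP-D3(BJ)/def2-SVP in the gas phase, in electronic energy, between the separate, relaxed molecules of the two sides.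

Back to your question, then: how large is each shift of the barrier against the level of the geometry? Keep the same order of levels. From B3LYP-D3(BJ)/def2-SVP to B3LYP/6-31G(d)//B3LYP-D3(BJ)/def2-SVP the barrier, counted from the separated molecules, rises by 7.7 kcal/mol; both barriers are in electronic energy in the gas phase. For the second single point, from B3LYP-D3(BJ)/def2-SVP to M06-2X/6-31G(d)//B3LYP-D3(BJ)/def2-SVP the barrier, counted from the separated molecules, rises by 4.0 kcal/mol; both barriers are in electronic energy in the gas phase. And for the third, from B3LYP-D3(BJ)/def2-SVP to ωB97X-D/def2-SVP//B3LYP-D3(BJ)/def2-SVP the barrier, counted from the separated molecules, rises by 5.2 kcal/mol; both barriers are in electronic energy in the gas phase.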